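`C[C:7](=[O:9])/[CH:2]=[C:3](/C1CCC1)[CH3:5]`

H5-O9 forms in the reaction `C[C:7](=[O:9])/[CH:2]=[C:3](/C1CCC1)[CH3:5]>>C/[C:7]([OH:9])=[CH:2]/[C:3](C1CCC1)=[CH2:5]`. H5-C5 breaks in the same step. As drawn, from left to right, this step is a [1,5] sigmatropic shift of hydrogen from a methyl group, cis to the carbonyl group, to the oxygen of an enone or enal, giving a dienol. In the reactant, C5 is a methyl carbon on C3, C3 is joined by a double bond to C2, C2 is joined to the carbonyl carbon C7, and C7 carries O9 and a second methyl group. C3 also bears a four-membered ring of carbon atoms, and that ring stands as drawn on both sides of the arrow. H5 leaves one end of the chain C5, C3, C2, C7, O9 and arrives at the other end. The bonds of the chain have to change with it: C5-C3 rises to a double bond, C3-C2 drops to a single bond, C2-C7 rises to a double bond, and C7-O9 drops to a single bond. In the product, O9 carries the former H5 and C5 is a methylene end. The saddle point of this shift and the minima on both sides were optimised at B3LYP-D3(BJ)/def2-SVP, and every other level here is a single point on those geometries. How high is the saddle point? How far does the number differ from level to level?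

The setting, unless another is named: electronic energy, B3LYP-D3(BJ)/def2-SVP, the gas phase; a barrier is measured from the reactant at its lowest located minimum. Carrying H5 across to O9 costs a barrier of 28.0 kcal/mol at B3LYP-D3(BJ)/def2-SVP in the gas phase, in electronic energy, above the reactant at its lowest located minimum. Three single points on the same structures come next. The first returns a barrier of 28.1 kcal/mol at B3LYP/def2-SVP//B3LYP-D3(BJ)/def2-SVP in the gas phase, in electronic energy, above the reactant at its lowest located minimum. The second comes to a barrier of 26.2 kcal/mol at PBE0-D3(BJ)/def2-SVP//B3LYP-D3(BJ)/def2-SVP in the gas phase, in electronic energy, above the reactant at its lowest located minimum. The third arrives at a barrier of 33.0 kcal/mol at M06-2X/6-31G(d)//B3LYP-D3(BJ)/def2-SVP in the gas phase, in electronic energy, above the reactant at its lowest located minimum.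

Now the other end of the step, the dienol. For this structure the calculation arrives at an 11.6 kcal/mol reaction energy at B3LYP-D3(BJ)/def2-SVP in the gas phase, in electronic energy, between the reactant and the product, each at its lowest located minimum. The single points yield an 11.9 kcal/mol reaction energy at B3LYP/def2-SVP//B3LYP-D3(BJ)/def2-SVP in the gas phase, in electronic energy, between the reactant and the product, each at its lowest located minimum and a 10.9 kcal/mol reaction energy at PBE0-D3(BJ)/def2-SVP//B3LYP-D3(BJ)/def2-SVP in the gas phase, in electronic energy, between the reactant and the product, each at its lowest located minimum. The last of them yields a 13.6 kcal/mol reaction energy at M06-2X/6-31G(d)//B3LYP-D3(BJ)/def2-SVP in the gas phase, in electronic energy, between the reactant and the product, each at its lowest located minimum.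

Each single-point barrier can now be set beside the barrier at the geometry's own level, in the same order. Set against B3LYP-D3(BJ)/def2-SVP, B3LYP/def2-SVP//B3LYP-D3(BJ)/def2-SVP moves the barrier, counted from the reactant at its lowest located minimum, by 0.1 kcal/mol, which counts as about the same, both in electronic energy in the gas phase. Next in line, set against B3LYP-D3(BJ)/def2-SVP, PBE0-D3(BJ)/def2-SVP//B3LYP-D3(BJ)/def2-SVP lowers the barrier, counted from the reactant at its lowest located minimum, by 1.8 kcal/mol, both in electronic energy in the gas phase. Last, set against B3LYP-D3(BJ)/def2-SVP, M06-2X/6-31G(d)//B3LYP-D3(BJ)/def2-SVP raises the barrier, counted from the reactant at its lowest located minimum, by 5.0 kcal/mol, both in electronic energy in the gas phase.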